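`C/[CH:2]=[S+:5]/[O-:4].CC(C)(C)C(=O)[CH:1]=[CH2:7]`

Five atoms make up the ring in which the bonds change: C2, S5 and O4 from one molecule, C1 and C7 from the other. Who says so? The drawing, and the drawing can be checked. The reaction as drawn runs `C/[CH:2]=[S+:5]/[O-:4].CC(C)(C)C(=O)[CH:1]=[CH2:7]>>CC(C)(C)C(=O)[C@H:1]1[C@H:2](C)[S:5][O:4][CH2:7]1`. The step drawn here, read from left to right, is a 1,3-dipolar cycloaddition of a sulfine (a thiocarbonyl oxide) to an alkene.

What does the left-hand molecule hold? C2 carries a methyl group and one hydrogen and is double-bonded to S5, which bears a formal positive charge. O4 is bonded to S5 and bears a formal negative charge. And the other molecule? C7 is a methylene end, double-bonded to C1, and C1 carries the carbonyl group with its tert-butyl group. In the product C2 is joined to C1 and O4 is joined to C7, so the chain of C2, S5 and O4 is closed through C1 and C7 into a ring with five members. The drawing also fixes the configuration at C1 and at C2.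

Two bonds form: C2-C1 and O4-C7. C2-S5 drops to a single bond, and C1-C7 drops to a single bond. S5 and O4 remain bonded in the product, now with formal charges on neither atom.

A sceptic still has questions that a drawing leaves open. Where on the path does the transition state lie? How high is it? In how many stages do the bonds change? Answers need numbers, and numbers need terms. In what follows, barriers are counted from the complex of the two partners; unless something else is named they are given in electronic energy, in the gas phase, at B3LYP-D3(BJ)/def2-SVP. Likewise, by bond order is meant the Wiberg bond order in the IAO basis, by charge the IAO charge.

Take the pairs C2 and C1, O4 and C7: how far apart are they, and what bond order does each pair have? At 24% of the stretch of the path in which the bonds change the electronic energy at B3LYP-D3(BJ)/def2-SVP in the gas phase is 9.9 kcal/mol above the complex of the two partners, with C2-C1 at 2.63 Å (bond order 0.11), O4-C7 at 2.20 Å (0.19).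

Where, then, does the transition state lie? The transition state comes at 47% of the stretch of the path in which the bonds change. Early or late, going by the bonds? Judged by how far the bond changes have come, the transition state is early.

How high is it? The calculation finds a barrier of 14.2 kcal/mol in electronic energy above the complex of the two partners at B3LYP-D3(BJ)/def2-SVP in the gas phase. And with a second method on the same geometry? That gives a barrier of 22.2 kcal/mol in electronic energy above the complex of the two partners at ωB97M-V/def2-TZVP//B3LYP-D3(BJ)/def2-SVP in the gas phase.

How many stages are there? Along the path the bonds change in one stage.

Past the transition state, what do C2-C1 and O4-C7 show? At 73% of the stretch of the path in which the bonds change the electronic energy at B3LYP-D3(BJ)/def2-SVP in the gas phase is 1.9 kcal/mol above the complex of the two partners, with C2-C1 at 2.11 Å (bond order 0.66), O4-C7 at 1.60 Å (0.82). At 73% of that stretch the path is not yet at its end: the energy there lies 34.4 kcal/mol above the minimum at the product end of the path. The step has a reaction energy in electronic energy between the minima at the two ends of the path at B3LYP-D3(BJ)/def2-SVP in the gas phase that comes to -32.5 kcal/mol. The transition state computed for this step is the exo one. The def2-SVP basis is too small for the bonds of oxidised sulfur. With the geometries unchanged, a better level, ωB97M-V/def2-TZVP, gives this step a reaction energy of -28.2 kcal/mol.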